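`c1ccc([C:8]#[N+:5][S-:1])cc1.COC[C:7]#[CH:2]`

Two bonds have to be made in this step, C8-C2 and S1-C7, and you can find both in the labels of the reaction: `c1ccc([C:8]#[N+:5][S-:1])cc1.COC[C:7]#[CH:2]>>COC[c:7]1[s:1][n:5][c:8](-c2ccccc2)[cH:2]1`. Do you have to break anything? No atom leaves. C8-N5 and C2-C7 are each drawn as triple bonds on the left, and each stands inside a ring on the right. Now look at the partners. In the first, a phenyl ring sits on C8, C8 is joined to N5, and N5 is joined to S1, with a formal positive charge on N5 and a formal negative charge on S1. In the second, C2 carries a hydrogen and C7 carries the methoxymethyl group. What do you get when the new bonds close? A five-membered ring of S1, N5, C8, C2 and C7, with the phenyl ring on C8, the methoxymethyl group on C7 and the hydrogen on C2. As drawn, from left to right, this step is a 1,3-dipolar cycloaddition of a nitrile sulfide to an alkyne.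

The saddle point and the minima on both sides were optimised at B3LYP-D3(BJ)/def2-SVP, and every other level here is a single point on those geometries. Before any number, you need the ground rules: the level is B3LYP-D3(BJ)/def2-SVP in the gas phase, the energies are given in electronic energy and a barrier is counted from the separated molecules, unless something else is named. Two questions are open. How high is the barrier? And how far does that number differ from one level to another?

Take the shifts, beginning with the two levels that share a basis set. In electronic energy in the gas phase, the change from B3LYP-D3(BJ)/def2-SVP to B3LYP/6-31G(d)//B3LYP-D3(BJ)/def2-SVP raises the barrier, counted from the separated molecules, by 6.9 kcal/mol. Stay with that basis set for the next name. In electronic energy in the gas phase, the change from B3LYP-D3(BJ)/def2-SVP to M06-2X/6-31G(d)//B3LYP-D3(BJ)/def2-SVP raises the barrier, counted from the separated molecules, by 3.9 kcal/mol. Two levels remain, so take them one at a time. In electronic energy in the gas phase, the change from B3LYP-D3(BJ)/def2-SVP to ωB97X-D/def2-SVP//B3LYP-D3(BJ)/def2-SVP raises the barrier, counted from the separated molecules, by 3.9 kcal/mol. Now the final name on our list. In electronic energy in the gas phase, the change from B3LYP-D3(BJ)/def2-SVP to ωB97M-V/def2-TZVP//B3LYP-D3(BJ)/def2-SVP raises the barrier, counted from the separated molecules, by 4.0 kcal/mol.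

What are the barriers themselves? The geometry's own level gives a barrier that comes to 5.3 kcal/mol above the separated molecules, in electronic energy at B3LYP-D3(BJ)/def2-SVP in the gas phase. Keep the same order, and you meet a barrier that comes to 12.2 kcal/mol above the separated molecules, in electronic energy at B3LYP/6-31G(d)//B3LYP-D3(BJ)/def2-SVP in the gas phase. Next comes a barrier that comes to 9.2 kcal/mol above the separated molecules, in electronic energy at M06-2X/6-31G(d)//B3LYP-D3(BJ)/def2-SVP in the gas phase. The third single point gives a barrier that comes to 9.2 kcal/mol above the separated molecules, in electronic energy at ωB97X-D/def2-SVP//B3LYP-D3(BJ)/def2-SVP in the gas phase. Our final stop is a barrier that comes to 9.3 kcal/mol above the separated molecules, in electronic energy at ωB97M-V/def2-TZVP//B3LYP-D3(BJ)/def2-SVP in the gas phase.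

Now turn to the two ends of the path. Where does the ring product stand relative to the two starting molecules? Begin again with the geometry's own level, which has a -81.8 kcal/mol reaction energy between the separate, relaxed molecules of the two sides, in electronic energy at B3LYP-D3(BJ)/def2-SVP in the gas phase. Walking down the same list, you find a -74.0 kcal/mol reaction energy between the separate, relaxed molecules of the two sides, in electronic energy at B3LYP/6-31G(d)//B3LYP-D3(BJ)/def2-SVP in the gas phase. Then there is a -83.9 kcal/mol reaction energy between the separate, relaxed molecules of the two sides, in electronic energy at M06-2X/6-31G(d)//B3LYP-D3(BJ)/def2-SVP in the gas phase. The next name brings a -88.1 kcal/mol reaction energy between the separate, relaxed molecules of the two sides, in electronic energy at ωB97X-D/def2-SVP//B3LYP-D3(BJ)/def2-SVP in the gas phase. You close the list with a -87.4 kcal/mol reaction energy between the separate, relaxed molecules of the two sides, in electronic energy at ωB97M-V/def2-TZVP//B3LYP-D3(BJ)/def2-SVP in the gas phase.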